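Student: Which bonds have to be made and which broken in `CCC[C:2]#[N+:4][S-:3].c1cncc([C:8]#[CH:7])c1>>CCC[c:2]1[n:4][s:3][cH:7][c:8]1-c1cccnc1`?

Tutor: C2-C8 and S3-C7 have to be made, and the drawing breaks none. The step drawn here, read from left to right, is a 1,3-dipolar cycloaddition of a nitrile sulfide to an alkyne. The nitrile sulfide carries a propyl chain on C2, and C2 is joined to N4 by a triple bond. N4 bears the positive formal charge, and S3, bound to N4 alone, bears the negative one. The alkyne is a pyridine ring with an ethynyl group on the carbon meta to the ring nitrogen: C8 is the alkyne carbon bound to that ring, and C7 is the alkyne carbon that bears a hydrogen. C2-C8 joins the carbon of the nitrile sulfide to the ring-bearing alkyne carbon, and S3-C7 joins the sulfur to the hydrogen-bearing one. In the product, C2, N4, S3, C7 and C8 make up a five-membered ring, an isothiazole, and the product carries no formal charge. C2-N4 and C8-C7, triple bonds in the reactants, are drawn as ring bonds in the product.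

A barrier is counted from the separated molecules; nothing was optimised in a solvent model: the gas-phase geometries are kept, and the energy in such a model is computed on them as they are; all barriers rest on electronic energies from B3LYP-D3(BJ)/def2-SVP. The barrier of this step is 5.5 kcal/mol in the gas phase, 7.6 kcal/mol in a conductor-like polarizable continuum model of toluene, a shift of +2.1 kcal/mol with the change of medium. In the class as counted, 413 steps, eight of ten shifts lie from +1.0 kcal/mol to +2.0 kcal/mol, around a median of +1.3 kcal/mol; this step, itself counted, lies above that span. Turning to a further step of this class, the barrier in the gas phase plus 1.3 kcal/mol serves as the estimate of the one in the conductor-like model of toluene; the margin that goes with the estimate is 0.7 kcal/mol (so far does the span reach from its median); the margin takes up the spread of the shift: how near a continuum model comes to a real solvent is another matter; with 0.7 kcal/mol of margin on 1.3 kcal/mol, eight cases of ten share the sign of the shift, while its size runs from +1.0 kcal/mol to +2.0 kcal/mol. This step's barrier by the rule is 5.5 kcal/mol plus 1.3 kcal/mol, which is 6.8 kcal/mol; in the conductor-like model of toluene the calculation finds 7.6 kcal/mol, and that leaves 0.8 kcal/mol, outside the margin; the barrier in the gas phase, left as it is, lies 2.1 kcal/mol from the value computed in the conductor-like model of toluene.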